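`COC(OC)/C(C)=[C:7]1/[CH2:6][C:1](=O)[O:3]1`

C6-C1 and O3-C7 are the two bonds that have to break in `COC(OC)/C(C)=[C:7]1/[CH2:6][C:1](=O)[O:3]1>>COC(OC)C(C)=[C:7]=[CH2:6].O=[C:1]=[O:3]`. The step drawn here, read from left to right, is a loss of carbon dioxide from a 4-alkylidene beta-lactone to an allene.

What is the reactant? Its core is a four-membered lactone ring of C1, O3, C7 and C6. C1 is a carbonyl carbon, bonded to its outer oxygen, to the ring oxygen O3 and to C6. O3 links C1 to C7, and C6 is a methylene group between C1 and C7.

What sits at the reacting atoms beyond the ring? C7 bears an outer double bond to a carbon that carries a methyl group and a dimethoxymethyl group, whose own carbon holds two methoxy groups and one hydrogen. C6 bears two hydrogens.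

What is new on the product side? The ring is gone, and two molecules stand in its place. C6-C7 rises to a double bond, and C7, now with no bond to oxygen, is the middle carbon of the allene `[CH2:6]=[C:7]=C(C)C(OC)OC`, with C6 as its methylene end. C1-O3 rises to a double bond, and C1, now free of C6, bears two double bonds to oxygen in carbon dioxide, `O=C=O`.

Both barriers are electronic energies in the gas phase, counted from the reactant at its lowest located minimum, on geometries from B3LYP-D3(BJ)/def2-SVP.

The barrier of this step: 48.5 kcal/mol at B3LYP/def2-SVP; 47.2 kcal/mol at B3LYP-D3(BJ)/def2-SVP; the move, -1.3 kcal/mol. Its class, 60 steps computed alike, has a median of -0.8 kcal/mol for that change, with eight of ten from -1.4 kcal/mol to -0.4 kcal/mol: this step lies inside that span. For a next step computed alike expect the barrier at B3LYP-D3(BJ)/def2-SVP within 0.6 kcal/mol of its barrier at B3LYP/def2-SVP plus the class's median: it held in eight of ten or more of these steps. Left as it stands, this step's 48.5 kcal/mol at B3LYP/def2-SVP lies 1.3 kcal/mol from its barrier at B3LYP-D3(BJ)/def2-SVP; with the median added the sum reads 47.7 kcal/mol and misses by 0.5 kcal/mol: within the allowance. This step belongs to the 60 steps counted.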